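The bonds to be made and changed are named by the atom labels of `C[C:8](C#N)=[N+:4]=[N-:2].C/[N:1]=[CH:6]/CC(F)(F)F>>C[C@@:8]1(C#N)[N:4]=[N:2][N:1](C)[C@@H:6]1CC(F)(F)F`. The step drawn here, read from left to right, is a 1,3-dipolar cycloaddition of a diazo compound to an imine. Two bonds form in this step: C8-C6 joins the diazo carbon to the imine carbon, and N2-N1 joins the end nitrogen of the diazo unit to the imine nitrogen. C8-N4 drops to a single bond, and C6-N1 drops to a single bond. No bond breaks in the drawn scheme. The diazo compound is `C[C:8](C#N)=[N+:4]=[N-:2]`. Its carbon C8 carries a methyl group and a cyano group and is doubly bonded to N4, which bears a formal positive charge. N4 is doubly bonded to N2, the end nitrogen, which bears a formal negative charge. The imine is `C/[N:1]=[CH:6]/CC(F)(F)F`. Its nitrogen N1 carries a methyl group. Its carbon C6 carries one hydrogen and a trifluoroethyl group, a methylene unit linking C6 to a carbon with three fluorine atoms. N4-N2 is drawn as a double bond on both sides of the arrow, and the formal charges on N4 and N2 are absent from the product. New in `C[C@@:8]1(C#N)[N:4]=[N:2][N:1](C)[C@@H:6]1CC(F)(F)F` is a five-membered ring of three adjacent nitrogen atoms and two adjacent carbon atoms, closed by C8-C6 and N2-N1. C8 now bears the methyl group, the cyano group, N4 and C6, and C6 bears its hydrogen, the trifluoroethyl group, N1 and C8; both carbons are stereocentres. N1 now bears its methyl group, C6 and N2. Barriers from the separated molecules, in electronic energy, in the gas phase, on geometries optimised at B3LYP-D3(BJ)/def2-SVP. Between B3LYP-D3(BJ)/def2-SVP and B3LYP-D3(BJ)/def2-TZVP this step's barrier moves by +2.6 kcal/mol: from 18.9 kcal/mol to 21.5 kcal/mol. The class's own record, 46 steps computed alike: a median move of +3.2 kcal/mol, eight of ten from +2.3 kcal/mol to +4.9 kcal/mol: this step lies inside that span. Add the class's median to a barrier at B3LYP-D3(BJ)/def2-SVP: in eight of ten or more of these steps the sum lay within 1.7 kcal/mol of the barrier at B3LYP-D3(BJ)/def2-TZVP; on a next step of the class allow for as much. This step's own sum, 22.1 kcal/mol, misses its barrier at B3LYP-D3(BJ)/def2-TZVP by 0.6 kcal/mol: within the allowance; without the median added the miss is 2.6 kcal/mol; this step is itself among the 46 steps counted.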